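Notes to self on this thiopyran step: `C[C:9]1(C)[CH:8]=[CH:6][C:7](c2ccc(Br)cc2)=[CH:2][S:4]1>>C[C:9](C)=[CH:8]/[CH:6]=[C:7](/c1ccc(Br)cc1)[CH:2]=[S:4]`. Bonds made and broken: S4-C9 breaks, and no new bond forms between atoms that were apart. Everything else that changes in the drawing is a shift of double bonds along the same atoms.

Reading the reactant: the ring has six atoms, S4, C2, C7, C6, C8 and C9. S4 is bonded to C2 and C9. C9 is the saturated ring carbon and carries two methyl groups. C7 carries the bromophenyl group, and C2, C6 and C8 carry one hydrogen each. The ring's double bonds are C8-C6 and C7-C2.

Reading the product: the same six atoms now form an open chain, with S4 at one end and C9 at the other. S4 is bonded to C2 alone. C8-C6 drops to a single bond, and C7-C2 drops to a single bond. C9-C8 rises to a double bond, C6-C7 rises to a double bond, and S4-C2 rises to a double bond. That makes three drawn double bonds in the chain, against two in the ring. No hydrogen moves as drawn, the bromophenyl ring stays as it is, and neither side carries a formal charge.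

As drawn, from left to right, this step is a six-electron ring opening of a 2H-thiopyran, in which the bond from sulfur to the saturated ring carbon breaks, to an open-chain thiocarbonyl compound with a cis middle double bond.

The bond to follow along the path is S4-C9, the one bond that actually comes apart. Barriers are counted from the minimum at the reactant end of the path; unless something else is named they are given in electronic energy, in the gas phase, at B3LYP-D3(BJ)/def2-SVP. Also, by bond order is meant the Wiberg bond order in the IAO basis, by charge the IAO charge.

Start with S4-C9 at the low end of the stretch. At 3% of the stretch of the path in which the bonds change the electronic energy at B3LYP-D3(BJ)/def2-SVP in the gas phase is 5.9 kcal/mol above the minimum at the reactant end of the path, with S4-C9 at 2.02 Å (bond order 0.88).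

Where on the stretch does S4-C9 reach the midpoint of its change? S4-C9 reaches half of its change at 52% of the stretch of the path in which the bonds change.

Where does the transition state lie? The transition state comes at 72% of that stretch.

And how does it rate as early or late? Judged by how far the bond change has come at the transition state, 77% (under 40% early, over 60% late), the transition state is late; the per cent of the stretch says where it lies on the way, which is another measure.

How high is the climb to it? The calculation puts it at a barrier in electronic energy above the minimum at the reactant end of the path at B3LYP-D3(BJ)/def2-SVP in the gas phase that comes to 23.8 kcal/mol. Beside it stands a barrier in electronic energy above the minimum at the reactant end of the path at ωB97M-V/def2-TZVP//B3LYP-D3(BJ)/def2-SVP in the gas phase that comes to 32.0 kcal/mol.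

The path runs in one stage.

How far apart are S4 and C9 at the top of the profile? At 75% of the stretch of the path in which the bonds change the electronic energy at B3LYP-D3(BJ)/def2-SVP in the gas phase is 23.8 kcal/mol above the minimum at the reactant end of the path, with S4-C9 at 2.71 Å (bond order 0.23). At 75% of that stretch the path is not yet at its end: the energy there lies 4.1 kcal/mol above the minimum at the product end of the path. For the step as a whole the calculation gives a reaction energy in electronic energy between the minima at the two ends of the path at B3LYP-D3(BJ)/def2-SVP in the gas phase that comes to 19.7 kcal/mol.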